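Start with the drawing, and look at the groups on and next to the reacting atoms: `C[O:4][C:3]CC(F)F.C[SiH3:9]>>C[O:4][C@@H:3](CC(F)F)[SiH2:9]C`.

The step drawn here, read from left to right, is an insertion of a singlet carbene into the Si-H bond of a hydrosilane.

What do you have on the left? The carbene is `C[O:4][C:3]CC(F)F`, and its carbene carbon is C3, which carries no hydrogen. A methoxy group sits on C3 through O4. Next to C3 stands a methylene carbon, and beyond that a carbon bearing two fluorines. The silane is `C[SiH3:9]`, methylsilane, whose silicon is Si9. A methyl group sits on Si9, and H9 is one of its three hydrogens.

And on the right? You find one molecule, `C[O:4][C@@H:3](CC(F)F)[SiH2:9]C`. Which bonds are new there? C3-Si9 forms, and C3-H9 forms. Which bond is gone? Si9-H9 breaks. C3 now has four bonds and is drawn as a stereocentre with one configuration.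

The class is one in which two molecules become one; geometries, harmonic frequencies and energies are all computed at B3LYP-D3(BJ)/def2-SVP in the gas phase; each reaction energy is the difference between the separate, relaxed molecules of the two sides: what the product side has, less what the reactant side has. This step has an electronic reaction energy of -69.1 kcal/mol; with zero-point energy it stands at -64.0 kcal/mol: a correction of +5.1 kcal/mol. Every vibration keeps some energy even at absolute zero, its zero-point energy; one molecule made from two has more vibrations than the two had together. Over all 22,029 computed steps in which two molecules become one, whatever their class, none larger than 28 non-hydrogen atoms, the median of the corrections is +4.5 kcal/mol and four in five fall between +3.4 kcal/mol and +5.6 kcal/mol; for a step whose class is not counted, that gives: electronic reaction energy plus 4.5 kcal/mol, margin 1.1 kcal/mol. That margin comes from the classes counted, most of them cycloadditions, and holds less often outside them. In this class by itself 39 steps are counted: a median correction of +5.0 kcal/mol, with four in five from +4.4 kcal/mol to +5.6 kcal/mol; this step's own correction lies inside that range. To estimate the reaction energy with zero-point energy of a further step of this class, add 5.0 kcal/mol to its electronic reaction energy and allow 0.6 kcal/mol (how far that range reaches from its median); such a margin covers the correction alone and says nothing of how accurate either reaction energy is. Worked on this step, the rule by the count of molecules gives -64.6 kcal/mol; computed: -64.0 kcal/mol; 0.6 kcal/mol apart, inside the count's margin of 1.1 kcal/mol. By the class's median, -69.1 kcal/mol plus 5.0 kcal/mol, the estimate for this step is -64.1 kcal/mol: a gap of 0.1 kcal/mol to the computed -64.0 kcal/mol, inside the class's margin of 0.6 kcal/mol; of the two the class's rule lands nearer.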